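Across `C/[N:3]=[C:7](\c1cccc(Cl)c1)[O:8][C:1](C)=O>>C[N:3]([C:7](c1cccc(Cl)c1)=[O:8])[C:1](C)=O`, the bond to be made is N3-C1 and the bond to be broken is O8-C1. As drawn, from left to right, this step is a Mumm rearrangement. The reactant is an open chain whose centre is C7, which carries a double bond to N3, a single bond to O8 and a phenyl ring with a chlorine at the meta position. N3 bears a methyl group as its other partner. O8 bridges C7 and C1, and C1 is the carbonyl carbon of an acetyl group, with its own methyl group and its own carbonyl oxygen. The product is an imide, in which N3 carries three carbon partners: the methyl group, C1 and C7. C7-O8 rises to a double bond, which makes O8 a carbonyl oxygen, and C7-N3 drops to a single bond. The two carbonyl carbons, C1 and C7, flank N3 in the product. Barriers are heights above the reactant at its lowest located minimum; nothing was optimised in a solvent model: the gas-phase geometries are kept, and the energy in such a model is computed on them as they are; all barriers rest on electronic energies from B3LYP-D3(BJ)/def2-SVP. This step's barrier stands at 17.5 kcal/mol in a conductor-like polarizable continuum model of acetonitrile and at 16.9 kcal/mol in the SMD (solvation model based on density) continuum model of acetonitrile: the change of model shifts the barrier by -0.6 kcal/mol. Taking the 155 counted steps of the class together, the barrier shifts by a median of -0.5 kcal/mol, in eight of ten steps by -0.8 kcal/mol to -0.3 kcal/mol; this step belongs to those counted and lies within that span. With a further step of the class in view, take 0.5 kcal/mol off the value in the conductor-like model of acetonitrile, and the result estimates that step's barrier in the SMD model of acetonitrile; the margin that goes with the estimate is 0.3 kcal/mol (so far does the span reach from its median); what the margin covers is the shift's spread among the counted steps, not a model's error; at 0.3 kcal/mol the margin is over half of the median's 0.5 kcal/mol: the rule says which way the barrier shifts rather than how far. For the step at hand, 17.5 kcal/mol less 0.5 kcal/mol gives 17.0 kcal/mol; in the SMD model of acetonitrile the calculation finds 16.9 kcal/mol; the gap, 0.1 kcal/mol, lies inside the margin; had nothing been taken off, 0.6 kcal/mol would lie between the two.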